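`[CoH:1]<-1(<-[C-]#[O+])(<-[CH2:5]=[CH:3]1Cc1c(nc2nc(cn2c1C)C(=O)c1ccccc1)SC)(<-[P:4](C)(C)C)<-[C-]#[O+]`

The organic partner is an allyl arm on a fused imidazopyrimidine ring that also carries methyl, methylthio and benzoyl groups, and its alkene C3-C5 is held side-on by Co1, which also carries the hydride H1. Here is the step: `[CoH:1]<-1(<-[C-]#[O+])(<-[CH2:5]=[CH:3]1Cc1c(nc2nc(cn2c1C)C(=O)c1ccccc1)SC)(<-[P:4](C)(C)C)<-[C-]#[O+]>>[Co:1](<-[C-]#[O+])([C@H:3]([CH3:5])Cc1c(SC)nc2nc(C(c3ccccc3)=O)cn2c1C)(<-[P:4](C)(C)C)<-[C-]#[O+]`. The step is a hydride shift from cobalt to the end carbon of a bound alkene. What else does the metal hold? At the start Co1 carries trimethylphosphine and two carbon monoxide ligands. The neural network potential OrbMol v2 yielded both energies and geometries; OrbMol v2 approximates ωB97M-V/def2-TZVPD, and a small network trained at that level on like steps corrected energies and geometries alike. All three points were calculated with paired spins, as a singlet.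

The forecaster saw the drawing, the kind of step, the method and a note on the starting form, and no number. The forecaster placed H1 opposite the strongly donating phosphine, with the alkene in the equatorial plane, and reasoned that the phosphine pushed electron density into the Co1-H1 bond and left H1 mobile, while the carbonyls kept the metal fairly electron-poor. It judged that the alkene had to turn first until its carbon-carbon axis ran parallel to Co1-H1, at the price of some back-donation from the metal and a real share of the barrier. It reasoned that once Co1 slid onto C3, the heteroaryl-methyl arm would come next to the phosphine and carbonyls and add a little crowding at the saddle point, yet it held cobalt hydride migrations to be easy and settled on a barrier of ordinary size. For the saddle point it expected a tight arrangement of Co1, H1, C5 and C3 with some agostic character, with Co1-H1 only mildly stretched and C5-H1 still long. It pictured the end as an electron-poor secondary alkyl helped by a weak agostic contact from the new methyl group. Since new carbon-hydrogen and metal-carbon bonds replaced the hydride and the alkene hold while the electron count fell and the alkyl was crowded, it expected the step to be roughly thermoneutral and slightly uphill.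

Now turn to the calculation. How do the bonds reorganise? C5-H1 forms while Co1-H1 and Co1-C5 turn into an agostic contact. At the start the alkene lies across the line from Co1 to H1, so its turn is part of the climb. And the phosphine? On Co1, P4 starts opposite H1, and at the end it stands beside H1. Follow the moving hydrogen next. Co1-H1 passes from 1.46 Å at the start to 1.49 Å at the saddle and to 1.75 Å at the end. C5-H1 is 1.67 Å at the transition state and 1.16 Å at the end. What about the carbons? At the start Co1-C5 is 2.05 Å, at the saddle point 2.12 Å, at the end 2.20 Å, and at the start C3-C5 is 1.40 Å, at the saddle point 1.40 Å, at the end 1.50 Å. In the end drawing you find Co1 holding C3 as a secondary alkyl, and C5 has become a methyl group. Co1-C3 is 2.09 Å in the transition state and 1.95 Å at the end, and the angle C3-Co1-H1 is 90° in the transition state. Where does the hydrogen finish? At the end H1 and C5 are held by Co1 in an agostic contact that is not drawn. Now set the forecast beside these lengths. For C5-H1 at the saddle point the guess was 1.70 Å, 0.03 Å too long. The guess for Co1-H1 in the transition structure, 1.51 Å, turned out 0.02 Å too long.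

What about the energies? Numbers mean gas-phase electronic energy, counted from the first minimum. The calculation gives you an 11.3 kcal/mol barrier. A single initial conformer stands behind the barrier. For the barrier the forecast came to 11.0 kcal/mol, 0.3 kcal/mol too low. The step ends 1.6 kcal/mol above its start. The alkyl complex at the end faces a return barrier of 9.7 kcal/mol. On the end minus the start the forecaster named 2.0 kcal/mol, which is 0.4 kcal/mol too high.

What was left aside? One arrangement of the ligands was computed. No other reactive group of the molecule was tested. The electronic energies hold no zero-point energy, while a hydrogen moves in this step. Just this one step of the cycle was computed. The drawing fixed which carbon ends on cobalt, and the calculation did not choose it.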